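The bonds to be made and broken can be read straight off the labelled drawing: `COC(=O)C[C:5](=[CH2:7])[CH-:3][N+:2]#[C:9]C>>COC(=O)C[C:5]1=[CH:3][N:2]=[C:9](C)[CH2:7]1`. As drawn, from left to right, this step is a 1,5-electrocyclisation of a C-vinyl nitrile ylide. Of the drawn bonds, one has to be made, C9-C7, and none has to be broken outright; the rest of the work is a shift of bond order along the chain. Take the reactant from one end. A methyl group sits on C9, and C9 is triply bonded to N2. N2 carries a positive formal charge and is singly bonded to C3. C3 carries a negative formal charge and one hydrogen, and it is singly bonded to C5. C5 is doubly bonded to C7, a methylene end. C5 also bears a side chain: one methylene group leading to a methyl ester. The molecule is neutral overall, and the ester group takes no part in the bond changes as drawn. Now the changes. C9-C7 forms, joining the two ends of the chain. C5-C7 drops to a single bond. C3-C5 rises to a double bond. C9-N2 goes from triple to double as drawn. No hydrogen moves in this step. The product holds a new five-membered ring of four carbons and one nitrogen, and it carries no formal charges. In that ring C7 is a methylene group between C5 and C9, C9 still bears its methyl group, C3 its one hydrogen, and C5 the ester side chain. Counted from the reactant at its lowest located minimum: electronic energies, gas phase, geometries from B3LYP-D3(BJ)/def2-SVP throughout. At M06-2X/def2-TZVP this step's barrier is 14.7 kcal/mol, at ωB97M-V/def2-TZVP 11.8 kcal/mol: a move by -2.9 kcal/mol. Its class, 65 steps computed alike, has a median of -2.8 kcal/mol for that change, with eight of ten from -3.2 kcal/mol to -2.6 kcal/mol: this step lies inside that span. The barrier at M06-2X/def2-TZVP with the class's median added came within 0.4 kcal/mol of the barrier at ωB97M-V/def2-TZVP in eight of ten or more of these steps: allow for as much on a next step of the class. For this step the sum is 11.9 kcal/mol and the barrier at ωB97M-V/def2-TZVP 11.8 kcal/mol: 0.1 kcal/mol apart, within the allowance; with nothing added the two barriers lie 2.9 kcal/mol apart; this step is one of the 65 steps counted.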